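What does somebody see who has nothing but this drawing, `COC(=O)[CH:5]=[N+:6]=[N-:1].c1cncc(C[C:9]#[CH:8])c1>>COC(=O)[C@H:5]1[N:6]=[N:1][C:9](Cc2cccnc2)=[CH:8]1`? The forecaster thought that N1 and C5 would be the two ends of a dipole. The step drawn here, read from left to right, is a 1,3-dipolar cycloaddition of a diazo compound to an alkyne. Partner A is `COC(=O)[CH:5]=[N+:6]=[N-:1]`, which bears N1, C5 and N6, and partner B is `[CH:8]#[C:9]Cc1cccnc1`, which bears C8 and C9.

What can be read off without any calculation? C5 must join C8 and N1 must join C9, so a ring of five atoms closes. Two bonds form, C5-C8 and N1-C9. The ring of the product holds C5, N6, N1, C9 and C8, with the ester group on C5 and the methylene link to the pyridine ring on C9.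

Beyond the drawing, every statement needs a reason, and the forecaster offered its reasons from the structures alone. The forecaster reasoned that C5 would remain the more nucleophilic end of the dipole despite the ester group. It reasoned that N1 would be the more electrophilic end and that C8 would be the more exposed alkyne carbon. The forecaster assumed that the pyridine arm would be a spectator. The forecaster expected the C5-C8 distance at the transition state to be noticeably shorter than the N1-C9 distance, since the carbon-carbon contact should carry the charge transfer. The forecaster reasoned that two strong new bonds would outweigh the cost of one alkyne pi bond and the delocalisation of the dipole. It concluded that the transition state should sit early with long forming bonds. A terminal alkyne should be a modest dipolarophile and the ester-bearing diazo compound should be a moderately deactivated dipole, so the forecaster expected a moderate barrier.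

Each of these claims can now be tested, one at a time. What has to be known before any distance means anything is whether the path has a resting point between the two sides. The path has a single stage.

How long is C5-C8 at the saddle point? The optimised structure has C5-C8 measuring 2.19 Å at the transition state. The forecast of 2.25 Å for C5-C8 is 0.06 Å longer than the calculated value and counts as a hit.

And the other new bond? The same structure has N1-C9 measuring 2.25 Å. The forecast of 2.60 Å for N1-C9 is 0.35 Å longer than the calculated value.

What are these distances to be compared with? The finished ring has C5-C8 measuring 1.49 Å at the product end of the path and N1-C9 measuring 1.44 Å.

A distance still leaves open how much bonding stands behind it, and answering that takes a second measure. Charges are IAO charges and bond orders are Wiberg bond orders in the IAO basis, at B3LYP-D3(BJ)/def2-SVP. The bond order of C5-C8 at the transition state, 0.33, and that of N1-C9, 0.29, are about the same.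

What of the bonds that give up order along the way? The saddle point shows a C5-N6 bond order of 1.25 at the transition state, a C8-C9 bond order of 2.51 and an N6-N1 bond order of 2.29.

How far, then, has the step come at its saddle point? C5-C8 has made 32% of its change in bond order, and N1-C9 has made 26% of its change in bond order. The two forming bonds have made 29% of their change in bond order on average. The blind forecast that the transition state would be early holds: the saddle point is early.

Energies come next, and a convention has to stand before them. What follows is electronic energy at PBE0-D3(BJ)/def2-TZVP on geometries from B3LYP-D3(BJ)/def2-SVP in the gas phase, with each barrier counted from the separated molecules, wherever nothing else is named.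

Which frontier orbitals are there to work with? Partner A has the HOMO of partner A at -6.8 eV at B3LYP-D3(BJ)/def2-SVP and the LUMO of partner A at -2.0 eV at B3LYP-D3(BJ)/def2-SVP. Partner B has the HOMO of partner B at -6.9 eV at B3LYP-D3(BJ)/def2-SVP and the LUMO of partner B at -0.9 eV at B3LYP-D3(BJ)/def2-SVP. Which pairing lies closer? The gap from the HOMO of partner B to the LUMO of partner A at B3LYP-D3(BJ)/def2-SVP, 4.9 eV, is smaller than the gap from the HOMO of partner A to the LUMO of partner B at B3LYP-D3(BJ)/def2-SVP, 5.9 eV.

What does it cost to bend the two molecules into their shapes at the saddle point, and what pays for it? The electronic distortion energy of partner B at B3LYP-D3(BJ)/def2-SVP in the gas phase, 9.9 kcal/mol, is smaller than that of partner A, 22.6 kcal/mol. Against that cost stands an electronic interaction energy of -20.1 kcal/mol between the two distorted partners at the transition state at B3LYP-D3(BJ)/def2-SVP in the gas phase. The 22.6 kcal/mol of electronic energy to distort partner A, the 9.9 kcal/mol of electronic energy to distort partner B and the electronic interaction energy of -20.1 kcal/mol between them add up to the barrier of 12.4 kcal/mol in electronic energy above the separated molecules at B3LYP-D3(BJ)/def2-SVP in the gas phase.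

What remains is the height of the climb itself. Here the step has a barrier that comes to 15.4 kcal/mol above the separated molecules, in electronic energy at PBE0-D3(BJ)/def2-TZVP//B3LYP-D3(BJ)/def2-SVP in the gas phase. The blind forecast of 15.5 kcal/mol for the barrier in electronic energy above the separated molecules at PBE0-D3(BJ)/def2-TZVP//B3LYP-D3(BJ)/def2-SVP in the gas phase lies 0.1 kcal/mol over the calculated value and counts as a hit.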